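What could the forecaster see, and what was hidden from it? It saw the reactant `C/C(O)=C(/N)C(=O)O` and the product `CC(O)(O)C(N)=C=O`, the bonds that change, and the method to be used. It saw no energy, no length and no bond order. Everything else had to be reasoned from the drawing.

The drawing itself says this. In the labelled reaction `C/[C:4](O)=[C:9](/N)[C:6](=[O:7])[OH:5]>>C[C:4](O)([OH:5])[C:9](N)=[C:6]=[O:7]` the hydroxyl oxygen O5 sits on the acid carbon C6 at the start and on C4 at the end. C6-O5 breaks and C4-O5 forms. C4 ends up bearing two hydroxyl groups and the methyl group. The reacting atoms C4, C9, C6 and O5 close a ring of four atoms at the transition state.

How high should such a step be? The forecaster reasoned that an oxygen bridging the two end carbons could not keep good overlap with both at once. It therefore expected a very high barrier for a migration through four centres. The forecaster thought that the hydroxyl group on C4 and the amino group on C9 would do nothing to ease the passage.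

Where on the path should the top lie? The forecaster judged that the product side would be the less stable one, so it expected a late transition state. From that it expected the new bond to O5 to be fairly advanced, and it expected the old bond to O5 to be considerably stretched. The forecaster guessed that the breaking bond would be the shorter of the two.

What has to be known first is the geometry at the top. The calculation gives 1.83 Å for C4-O5 and 1.66 Å for C6-O5 at the transition state. These need reference values to mean anything: the calculation gives C6-O5 at 1.36 Å at the reactant end of the path, and C4-O5 at 1.41 Å at the product end of the path.

Lengths alone leave open how far each bond has changed, and that needs a definition: bond orders are Wiberg bond orders in the IAO basis and charges are IAO charges, at B3LYP-D3(BJ)/def2-SVP. On that footing the calculation gives a bond order of 0.46 for C4-O5 at the transition state and a bond order of 0.58 for C6-O5. As a share of the whole change, the two forming and breaking bonds have made 47% of their change in bond order on average. What of the carbon frame? The calculation gives a bond order of 1.05 for C9-C4, a bond order of 1.40 for C6-C9 and a bond order of 1.80 for C6-O7. Is there a halt on the way? According to the calculation, the path runs in one stage.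

Now the energy, and a number needs its convention: the level is ωB97M-V/def2-TZVP//B3LYP-D3(BJ)/def2-SVP in the gas phase and the energies are given in electronic energy, unless something else is named; a barrier is counted from the minimum at the reactant end of the path. The calculation gives a barrier of 59.5 kcal/mol in electronic energy above the minimum at the reactant end of the path at ωB97M-V/def2-TZVP//B3LYP-D3(BJ)/def2-SVP in the gas phase. For the other end of the path it gives a reaction energy of 32.8 kcal/mol in electronic energy between the minima at the two ends of the path at ωB97M-V/def2-TZVP//B3LYP-D3(BJ)/def2-SVP in the gas phase.

What became of each guess? On the height: the blind forecast of 58.0 kcal/mol for the barrier in electronic energy above the minimum at the reactant end of the path at ωB97M-V/def2-TZVP//B3LYP-D3(BJ)/def2-SVP in the gas phase came out 1.5 kcal/mol too low, which counts as a hit. On the forming bond: the blind forecast of 1.95 Å for C4-O5 at the transition state came out 0.12 Å too long, which counts as a hit. On the breaking bond: the forecast of 1.85 Å for C6-O5 came out 0.19 Å too long. On the place of the top along the path: the blind forecast that the transition state would be late does not hold: this is a central transition state.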